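I begin at the reactant end of the path, with every bond as drawn. The step on the page is `C/[C:5](=[CH:6]/[CH-:10][N+:4](c1ccncc1)=[CH2:3])[CH3:9]>>C[C:5](/[CH:6]=[CH:10]\[N:4](c1ccncc1)[CH3:3])=[CH2:9]`. As drawn, from left to right, this step is a [1,6] shift of hydrogen from a methyl group, cis to the dipole on the far carbon of the vinyl group, to the methylene end of a vinyl azomethine ylide, giving an N-methyl-1-aminodiene.

I read the left side atom by atom. N4 carries a formal plus charge and a double bond to C3, and C3 is a methylene end. C10 sits next to N4 and carries a formal minus charge. C10 is joined by a single bond to C6. C6 is doubly bonded to C5. C5 holds two methyl groups, and one of them is C9. H9 is a hydrogen of C9. N4 also bears a pyridine ring, and that ring is drawn alike on both sides.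

Now the right side. The former H9 stands on C3, and C3 is a methyl group on a neutral N4. C9 is a methylene end, doubly bonded to C5. C6 and C10 share a double bond. The formal charges are gone.

I write down the changes. H9-C3 forms. H9-C9 breaks. C9-C5 rises to a double bond. C6-C10 rises to a double bond. C5-C6 drops to a single bond. N4-C3 drops to a single bond. H9 travels from C9 to C3, and the chain between them runs through C5, C6, C10 and N4.

I commit to that reading. The energies and the place of the saddle point are still open.

I fix my terms: the setting, unless another is named: electronic energy, B3LYP-D3(BJ)/def2-SVP, the gas phase, with a barrier measured from the minimum at the reactant end of the path. For the bonds, the charges are IAO charges and the bond orders are of Wiberg's kind, in the IAO basis. The path has a single stage.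

I watch H9 between C9 and C3. What do H9-C3 and H9-C9 measure on the climb? 26% of the way along the stretch of the path in which the bonds change, the electronic energy at B3LYP-D3(BJ)/def2-SVP in the gas phase lies 2.1 kcal/mol above the minimum at the reactant end of the path; H9-C3 measures 1.70 Å (bond order 0.20), H9-C9 measures 1.18 Å (0.73).

Where does the transition state lie? The transition state lies at 35% of the stretch of the path in which the bonds change.

How high does the energy stand there? The calculation gives a barrier that comes to 2.3 kcal/mol above the minimum at the reactant end of the path, in electronic energy at B3LYP-D3(BJ)/def2-SVP in the gas phase. Right beside it stands a barrier that comes to 5.1 kcal/mol above the minimum at the reactant end of the path, in electronic energy at ωB97M-V/def2-TZVP//B3LYP-D3(BJ)/def2-SVP in the gas phase.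

How much of the bond change has happened at that saddle point? The two forming and breaking bonds have made 28% of their change in bond order at the transition state, on average: by that measure (under 40% early, over 60% late) it is early; where it lies on the way, in per cent of the stretch, is another measure.

I go on along the path. What do H9-C3 and H9-C9 measure on the other side of the transition state? 93% of the way along the stretch of the path in which the bonds change, the electronic energy at B3LYP-D3(BJ)/def2-SVP in the gas phase lies 20.8 kcal/mol below the minimum at the reactant end of the path; H9-C3 measures 1.10 Å (bond order 0.89), H9-C9 measures 1.96 Å (0.05).

At 93% of that stretch the path is not yet at its end: the energy there lies 8.2 kcal/mol above the minimum at the product end of the path. For the step I note a -29.0 kcal/mol reaction energy between the minima at the two ends of the path, in electronic energy at B3LYP-D3(BJ)/def2-SVP in the gas phase.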